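`CCC/[N:9]=[C:1](\C)[CH:5]=[C:8](C)[CH3:2]>>CCC[NH:9]/[C:1](C)=[CH:5]\[C:8](C)=[CH2:2]`

`C[C:8]([CH3:2])=[CH:5]/[C:1](C)=[N:9]/c1ccccc1F>>C[C:8](=[CH2:2])/[CH:5]=[C:1](/C)[NH:9]c1ccccc1F`

Read from left to right, both reactions drawn here are of one class: each is a [1,5] sigmatropic shift of hydrogen from a methyl group, cis to the imine carbon and facing the lone pair of nitrogen, to the nitrogen of a 1-azadiene, giving a dienamine.

The single change between the two structures is the group on N9: the propyl member carries a propyl group there, and the 2-fluorophenyl member carries a 2-fluorophenyl group, a benzene ring bonded to N9 through one ring carbon, with fluorine on the adjacent ring carbon. The rest of each reactant is the same. N9 is double-bonded to C1, which also bears a methyl group and is joined to C5, a carbon with one hydrogen. C5 is double-bonded to C8, which bears two methyl groups; one of these is C2, the carbon that holds the migrating hydrogen H2. In both members, H2-N9 forms and H2-C2 breaks. As drawn, C2-C8 and C5-C1 each rise to a double bond, while C8-C5 and C1-N9 each drop to a single bond. The varied group stands on an atom that gains a bond. Each product is a dienamine, in which N9 holds the former H2 and the group of its member, and C2 is a terminal methylene carbon.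

Electronic energy and the level B3LYP-D3(BJ)/def2-SVP apply to every barrier here; either member's barrier starts from the reactant at its lowest located minimum; gaps of 1.0 kcal/mol or less are left uncalled; each structure is the one optimised in the gas phase, with the solvent model added by a single-point calculation.

The propyl member comes to a barrier of 23.6 kcal/mol in the gas phase, the 2-fluorophenyl member to one of 26.0 kcal/mol; the propyl member's is the lower by 2.4 kcal/mol.

The barriers in a conductor-like polarizable continuum model of acetonitrile are 23.7 kcal/mol for the propyl member and 26.0 kcal/mol for the 2-fluorophenyl member: the propyl member has the lower barrier, by 2.3 kcal/mol.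

The propyl member's barrier moves by +0.1 kcal/mol from the gas phase to the conductor-like model of acetonitrile, the 2-fluorophenyl member's by 0.0 kcal/mol; taken as the 2-fluorophenyl member's barrier less the propyl member's, the gap is +2.4 kcal/mol in the gas phase and +2.3 kcal/mol in the conductor-like model of acetonitrile, a move of 0.1 kcal/mol.

With 188 pairs of 146 reactions of this class counted, a barrier's move has a median size of 0.5 kcal/mol, a gap's move one of 0.4 kcal/mol, and eight of ten gaps move by no more than 0.9 kcal/mol; of the 106 pairs with a called gap in the gas phase the order is the same in the conductor-like model of acetonitrile for 99, the other way round for none and too close to call for 7; this pair is one of those counted.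

If a further pair of this class is in question, take the gap in the gas phase as the estimate of the gap in the conductor-like model of acetonitrile, usually to within 0.9 kcal/mol; against a gap's 0.4 kcal/mol, a barrier's own median move is 0.5 kcal/mol: more, but not twice as much; these numbers leave aside how near the continuum model comes to the truth.

This pair's own move of the gap, 0.1 kcal/mol, lies within the 0.9 kcal/mol that covers eight cases of ten; the propyl member has the lower barrier in the gas phase and in the conductor-like model of acetonitrile alike: the order holds.

How often such an estimate holds was counted on some computed cases of the class; for further cases it may hold less often.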